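In `[BH3-:3][NH3+:1].FC(F)(F)[C:6](C1CC1)=[O:9]>>[BH2:3][NH2:1].FC(F)(F)[C@H:6](C1CC1)[OH:9]`, the carbonyl carbon C6 of the ketone bears a trifluoromethyl group and a cyclopropyl ring, and O9 is bonded to C6 alone. In the other reactant, B3 and N1 are joined and each holds three hydrogens; B3 carries the formal negative charge and N1 the formal positive one. The step drawn here, read from left to right, is a transfer of two hydrogens from an amine borane to a carbonyl group.

H3 is one of the hydrogens on B3, and H1 is one of those on N1. On the product side, the former H3 stands on C6 and the former H1 stands on O9, and these are the two new bonds, H3-C6 and H1-O9. Two bonds are gone, B3-H3 and H1-N1: H3 passes from boron to carbon, and H1 passes from nitrogen to oxygen. The two hydrogens leave neighbouring atoms of the amine borane and arrive at neighbouring atoms of the carbonyl group. C6-O9 drops to a single bond. The boron-nitrogen product has two hydrogens on each of B3 and N1, and both of these atoms are drawn with zero formal charge. The other product is an alcohol with a hydroxyl group on C6, whose four different substituents are that hydroxyl group, H3, the trifluoromethyl group and the cyclopropyl ring, and C6 is drawn with one defined configuration.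

Both levels are run on one set of geometries, from B3LYP-D3(BJ)/def2-SVP; the energies are electronic, in the gas phase; a reaction energy is the difference between the separate, relaxed molecules of the two sides. This step's reaction energy reads -28.0 kcal/mol at M06-2X/def2-TZVP and -25.4 kcal/mol at ωB97M-V/def2-TZVP: the reaction energy shifts by +2.6 kcal/mol. In this class, with 296 steps counted, shifts run from +2.0 kcal/mol to +2.7 kcal/mol in eight cases of ten, with a median of +2.3 kcal/mol; this step, one of those counted, lies inside that span. Given a further step of the class, add 2.3 kcal/mol to the value at M06-2X/def2-TZVP, and the result estimates that step's reaction energy at ωB97M-V/def2-TZVP, with a margin of 0.4 kcal/mol, as far as that span reaches from the median; such a margin covers the move from one level to the other and says nothing of the error left at the second. This step by the rule: -28.0 kcal/mol plus 2.3 kcal/mol comes to -25.7 kcal/mol, where ωB97M-V/def2-TZVP gives -25.4 kcal/mol, 0.3 kcal/mol away, inside the margin.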